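`[CH2:4]=[CH:1][CH:8]=[O:6].C1CO[CH:2]=[CH:7]C1`

Student: Looking only at the two drawn molecules, how high a barrier and what kind of transition state does this ring closure have?

Tutor: Let me begin with what a forecaster thought on seeing the structures alone. The forecaster reasoned that a conjugated four-atom unit ending in oxygen would add across the double bond of a cyclic enol ether in a hetero-Diels-Alder manner. It reasoned that the pairing of ends as drawn should be the electronically mismatched one. The forecaster argued that C7 would be the electron-rich end of the enol ether and that C4 would be the most electrophilic site of its partner. It reasoned that joining C7 to oxygen should weaken the polar help, so a raised barrier was expected. On the geometry, the forecaster thought that the carbon-carbon bond would be the more advanced of the two new bonds, and that the carbon-oxygen contact should stay the longer one. With both bonds expected to be partly made, the forecaster judged that the saddle point would lie midway along the path.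

Now the structures themselves, with their names: partner A is `[CH2:4]=[CH:1][CH:8]=[O:6]`, which bears C1, C4, O6 and C8, and partner B is `[CH:7]1=[CH:2]OCCC1`, which bears C2 and C7. As drawn, C4-C2 forms and O6-C7 forms, which closes a new six-membered ring fused to the ring that is already there. Inside the new ring C4-C1 drops to a single bond, C1-C8 rises to a double bond, C8-O6 drops to a single bond, and C2-C7 drops to a single bond. The reacting atoms form a ring of six atoms at the transition state, and the approach is endo.

Take the carbon-carbon contact of the optimised saddle point: it has a C4-C2 distance of 1.94 Å at the transition state. The forecast of 2.05 Å for C4-C2 came out 0.11 Å too long, which counts as a hit. The carbon-oxygen contact in the same structure shows an O6-C7 distance of 2.24 Å. For this second distance, the forecast of 2.40 Å for O6-C7 came out 0.16 Å too long.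

How far have the bonds come? A word on definitions is needed here: the charges are IAO charges and the bond orders are of Wiberg's kind, in the IAO basis, at B3LYP-D3(BJ)/def2-SVP. By that count C4-C2 has covered 52% of the way to its product bond order at the transition state, and O6-C7 has covered 30% of the way to its product bond order. On average the two forming bonds stand at 41% of their change in bond order. As to where the saddle point lies on the path, the blind forecast that the transition state would be central holds: the saddle point is central.

That leaves your question about the height. The convention is this: unless something else is named, an energy here is an electronic energy at ωB97M-V/def2-TZVP on geometries from B3LYP-D3(BJ)/def2-SVP in the gas phase, and a barrier is counted from the complex of the two partners. The calculation finds a 32.5 kcal/mol barrier in electronic energy above the complex of the two partners at ωB97M-V/def2-TZVP//B3LYP-D3(BJ)/def2-SVP in the gas phase. On the height, the blind forecast of 27.0 kcal/mol for the barrier in electronic energy above the complex of the two partners at ωB97M-V/def2-TZVP//B3LYP-D3(BJ)/def2-SVP in the gas phase came out 5.5 kcal/mol too low.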